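The cyanomethyl member: `CC(=O)[N-:7]/[N+:1](C)=[N:4]/C(F)(F)F.N#CC[C:9]#[CH:6]>>CC(=O)[N:7]1[N:1](C)[N:4](C(F)(F)F)[C:9](CC#N)=[CH:6]1`

The chloro member: `CC(=O)[N-:7]/[N+:1](C)=[N:4]/C(F)(F)F.Cl[C:9]#[CH:6]>>CC(=O)[N:7]1[N:1](C)[N:4](C(F)(F)F)[C:9](Cl)=[CH:6]1`

Each of the two reactions drawn here, read from left to right, is a 1,3-dipolar cycloaddition of an azimine to an alkyne.

The single change between the two structures is the group on C9: the cyanomethyl member has a methylene there carrying a cyano group, and the chloro member has a chlorine atom. Everything else in the drawings is the same. The azimine is an open chain of three nitrogens, N7, N1 and N4. N7 carries an acetyl group and the formal negative charge; N1, in the middle, carries a methyl group and the formal positive charge; N4, double-bonded to N1, carries a trifluoromethyl group. The partner in each reaction is a terminal alkyne, with C6 bearing the hydrogen and C9 bearing the varied group. In both members two bonds form: N4-C9 joins one end of the chain to the substituted alkyne carbon, and N7-C6 joins the other end to the carbon with the hydrogen. N4-N1 drops to a single bond and C9-C6 drops to a double bond. Nothing is drawn as breaking outright. The varied group sits directly on C9, an atom that gains a bond; in the cyanomethyl member the cyano group stands one carbon away from that atom, and it is unchanged. Each product is a neutral ring of five atoms, N7, N1, N4, C9 and C6, with the acetyl, methyl and trifluoromethyl groups on the three nitrogens, the varied group on C9 and the hydrogen on C6.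

The barriers are given at B3LYP-D3(BJ)/def2-SVP, in the gas phase, all of them; two barriers that lie 1.0 kcal/mol or less apart count as too close to call; one set of geometries, from B3LYP-D3(BJ)/def2-SVP, serves both kinds of energy, and the harmonic frequencies come from there too; either member's barrier starts from the separated molecules; a free energy here means 298.15 K and an ideal gas at 1 atm for every molecule; the free energy, unlike the electronic energy, counts that two separate molecules give up free motion to reach one saddle point. In electronic energy the barrier is 5.0 kcal/mol for the cyanomethyl member and 8.2 kcal/mol for the chloro member; between the two lies a gap of 3.2 kcal/mol, the cyanomethyl member being the lower. In free energy, the cyanomethyl member has a barrier of 19.7 kcal/mol and the chloro member one of 21.1 kcal/mol; the gap is 1.4 kcal/mol, and the lower barrier is the cyanomethyl member's. The change from electronic energy to free energy moves the cyanomethyl member's barrier by +14.7 kcal/mol and the chloro member's by +12.9 kcal/mol; taken as the chloro member's barrier less the cyanomethyl member's, the gap is +3.2 kcal/mol in electronic energy and +1.4 kcal/mol in free energy, a move of 1.8 kcal/mol. Taking the counted pairs of the class together, 532 pairs of 359 reactions, a barrier's move has a median size of 13.1 kcal/mol, a gap's move one of 0.5 kcal/mol, and eight of ten gaps move by no more than 1.0 kcal/mol; where the gap is called in electronic energy, in 355 pairs, the order holds in free energy in 315, turns in 1 and is too close to call in 39; this pair is among those counted. Where a further pair of the class comes in, the gap in electronic energy carries over to free energy as it is, within 1.0 kcal/mol in eight cases of ten; the barriers themselves move at least twice as far: 13.1 kcal/mol in the median against 0.5 kcal/mol; these numbers leave aside how near the harmonic treatment comes to the truth. Worked on this pair: a move of 1.8 kcal/mol, beyond the allowance of 1.0 kcal/mol; the cyanomethyl member has the lower barrier in electronic energy and in free energy alike: the order holds.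

How often such an estimate holds was counted on some computed cases of the class; for further cases it may hold less often.

With the geometries unchanged, a better level, ωB97M-V/def2-TZVP, gives electronic barriers of 12.4 kcal/mol for the cyanomethyl member and 14.6 kcal/mol for the chloro member. In free energy, by the same corrections as above, they become 27.1 kcal/mol for the cyanomethyl member and 27.5 kcal/mol for the chloro member, so there the two barriers are too close to rank.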